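Let us start with what stands on the board. The diene `[CH2:4]=[CH:7][C:5](=[CH2:6])C` carries a methyl group on C5, an inner carbon; its two ends, C4 and C6, are plain methylene groups, and C7 bears only a hydrogen. The alkene partner `[CH2:2]=[CH:3]C(=O)NC` has the N-methyl amide group on C3, while C2 is an unsubstituted methylene end. In the product `CNC(=O)[C@H:3]1[CH2:2][CH2:4][CH:7]=[C:5](C)[CH2:6]1` we find a six-membered ring, with the amide-bearing C3 bonded to C6, the methylene next to the methyl-bearing carbon.

Reading the change off the drawings: C4-C2 forms and C6-C3 forms. C4-C7, C5-C6 and C2-C3 each drop to a single bond, and C7-C5 rises to a double bond. The reacting atoms make a ring of six atoms at the transition state, which is exo, with the diene s-cis.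

Now the question we came for. How high is the barrier of this one saddle point, and how does the answer depend on what we choose to call the barrier? We need a convention to begin with: unless something else is named, an energy here is an electronic energy at ωB97M-V/def2-TZVP on geometries from B3LYP-D3(BJ)/def2-SVP in the gas phase, and a barrier is counted from the separated molecules. On these terms the saddle point shows a barrier in electronic energy above the separated molecules at ωB97M-V/def2-TZVP//B3LYP-D3(BJ)/def2-SVP in the gas phase that comes to 18.7 kcal/mol.

What does the kind of energy do to it? We go along the ladder one rung at a time. With the vibrational ground level included, we get a barrier in electronic energy with zero-point energy above the separated molecules at ωB97M-V/def2-TZVP//B3LYP-D3(BJ)/def2-SVP in the gas phase that comes to 20.3 kcal/mol. For the next rung of this step we write down a barrier in enthalpy above the separated molecules at ωB97M-V/def2-TZVP//B3LYP-D3(BJ)/def2-SVP in the gas phase that comes to 19.6 kcal/mol. The enthalpy of activation is the difference in heat content between the saddle point and the starting molecules, thermal contributions at the chosen temperature included. As for the size of that move, going from electronic energy to enthalpy at B3LYP-D3(BJ)/def2-SVP in the gas phase moves the barrier, counted from the separated molecules, by 0.9 kcal/mol, which counts as about the same.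

Then the free energy: going from electronic energy to free energy (harmonic, 1 atm) at B3LYP-D3(BJ)/def2-SVP in the gas phase raises the barrier, counted from the separated molecules, by 14.1 kcal/mol. That leaves us with a barrier in free energy (harmonic, 1 atm) above the separated molecules at ωB97M-V/def2-TZVP//B3LYP-D3(BJ)/def2-SVP in the gas phase that comes to 32.8 kcal/mol. How are the low modes handled? With the other treatment the calculation returns a barrier in free energy (low modes after Grimme, 1 atm) above the separated molecules at ωB97M-V/def2-TZVP//B3LYP-D3(BJ)/def2-SVP in the gas phase that comes to 33.6 kcal/mol. Which standard state do we mean? Keeping that treatment and changing the standard state, we have a barrier in free energy (low modes after Grimme, 1 M) above the separated molecules at ωB97M-V/def2-TZVP//B3LYP-D3(BJ)/def2-SVP in the gas phase that comes to 31.7 kcal/mol.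

Now we hold the geometries and change only the level of theory. Side by side, with the saddle point and the minima on both sides kept as optimised at B3LYP-D3(BJ)/def2-SVP, the barrier in electronic energy above the separated molecules in the gas phase comes to 11.9 kcal/mol at B3LYP-D3(BJ)/def2-SVP, 20.4 kcal/mol at B3LYP/6-31G(d), 11.5 kcal/mol at B3LYP-D3(BJ)/6-31G(d), 18.3 kcal/mol at ωB97X-D/6-311+G(d,p) and 18.7 kcal/mol at ωB97M-V/def2-TZVP. Against the level of the geometry itself, in electronic energy in the gas phase, the change from B3LYP-D3(BJ)/def2-SVP to B3LYP/6-31G(d)//B3LYP-D3(BJ)/def2-SVP raises the barrier, counted from the separated molecules, by 8.4 kcal/mol. Likewise, in electronic energy in the gas phase, the change from B3LYP-D3(BJ)/def2-SVP to B3LYP-D3(BJ)/6-31G(d)//B3LYP-D3(BJ)/def2-SVP moves the barrier, counted from the separated molecules, by 0.4 kcal/mol, which counts as about the same. And for the remaining comparison, in electronic energy in the gas phase, the change from B3LYP-D3(BJ)/def2-SVP to ωB97X-D/6-311+G(d,p)//B3LYP-D3(BJ)/def2-SVP raises the barrier, counted from the separated molecules, by 6.4 kcal/mol.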